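`N#C[C@@H:7]1[C:1](=O)[CH:2]=[C:6]1C(=O)C(F)(F)F`

What has to be made and broken among C1, C2, C6 and C7 in `N#C[C@@H:7]1[C:1](=O)[CH:2]=[C:6]1C(=O)C(F)(F)F>>N#C/[CH:7]=[C:6](\C(=O)C(F)(F)F)[CH:2]=[C:1]=O`?

As drawn, from left to right, this step is an electrocyclic ring opening of a cyclobutenone to a vinylketene.

As drawn, C1-C7 breaks, and no bond forms between atoms that start out unbonded. The reactant has a four-membered ring of C1, C2, C6 and C7, with C1 as the ketone carbon and a double bond between C2 and C6. C7 carries the cyano group and one hydrogen, and it is the one stereocentre as drawn. C6 carries the trifluoroacetyl group, whose carbonyl lies outside the ring, and C2 carries one hydrogen. On the product side, C1-C2 rises to a double bond, C6-C7 rises to a double bond, and C2-C6 drops to a single bond. C1 ends as the central carbon of the ketene, double-bonded to its oxygen and to C2. The open chain runs C7, C6, C2, C1, with the cyano group at one end and the ketene at the other. C7 is now an alkene carbon, and its cyano group stands cis to the trifluoroacetyl group on C6.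

Every barrier is taken from the reactant at its lowest located minimum; the barriers told here are electronic energies, all at B3LYP-D3(BJ)/def2-SVP; the geometries are those optimised in the gas phase, and a solvent model enters by single-point energies on them. This step has a barrier of 18.9 kcal/mol in the gas phase and one of 19.0 kcal/mol in a conductor-like polarizable continuum model of toluene: a change of +0.1 kcal/mol. Among the steps counted for the class, 919 in all, the shift of the barrier has +0.8 kcal/mol as its median and +0.3 kcal/mol to +1.1 kcal/mol as the span of eight in ten; this step, itself counted, lies below that span. As for a further step of this class, its barrier in the gas phase plus 0.8 kcal/mol stands for the one in the conductor-like model of toluene; the margin on that is 0.5 kcal/mol, the span's greatest distance from the median; such a margin leaves the continuum model's own error aside; with 0.5 kcal/mol of margin on 0.8 kcal/mol, eight cases of ten share the sign of the shift, while its size runs from +0.3 kcal/mol to +1.1 kcal/mol. On the present step 18.9 kcal/mol plus 0.8 kcal/mol comes out at 19.7 kcal/mol; computed in the conductor-like model of toluene, the barrier is 19.0 kcal/mol, and that leaves 0.7 kcal/mol, outside the margin; the barrier in the gas phase, left as it is, lies 0.1 kcal/mol from the value computed in the conductor-like model of toluene: nearer than the rule's estimate.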